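The forecaster judged the two substituents of these ketenes ideally matched. As drawn, from left to right, this step is a [2+2] cycloaddition of two ketenes to a 4-alkylidene beta-lactone (the diketene type). Partner A is `CO[CH:7]=[C:1]=O`, which bears C1 and C7, and partner B is `[O:9]=[C:6]=CC(F)(F)F`, which bears C6 and O9. The methoxy group stands on C7, and C1 is the central carbon of that ketene. The trifluoromethyl group stands on the carbon attached to C6, and O9 is the oxygen of that ketene. C7-C6 and C1-O9 are the two bonds that form, while C7-C1 drops to a single bond and C6-O9 drops to a single bond. The drawn product holds a four-membered ring.

The forecaster reasoned, mistakenly, that the methoxy group would pile electron density on C7 and so make it a good nucleophile; methoxy in fact donates towards the far carbon, C1, and C7 is electron-rich through the ketene's own polarization. It reasoned that the trifluoromethyl group would leave C6 markedly electrophilic. The decisive event should therefore be attack of C7 on C6. That attack was expected to build a zwitterion-like arrangement, with C1 acylium-like and O9 alkoxide-like. The closure of C1-O9 should then come as a consequence of the attack. The forecaster concluded that this push-pull polarization would make the transition state highly asynchronous. At the saddle point C7-C6 should be well on its way and C1-O9 should still be long. The transition state should also come early on the path, with two slightly bent ketenes and one nascent carbon-carbon bond. The forecaster argued that the complementary electronics and the alignment of the partners in their complex would ease the climb from that complex.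

What do the optimised structures contain? The carbon-carbon contact comes out with C7-C6 measuring 1.90 Å at the transition state; the forecast of 2.10 Å for C7-C6 is 0.20 Å longer than the calculated value. For the contact at the oxygen, the calculation finds C1-O9 measuring 2.48 Å, and the forecast of 2.45 Å for C1-O9 is 0.03 Å shorter than the calculated value and counts as a hit. The ring then has C7-C6 measuring 1.53 Å at the product end of the path and C1-O9 measuring 1.41 Å.

Charges are IAO charges and bond orders are Wiberg bond orders in the IAO basis, at B3LYP-D3(BJ)/def2-SVP. How far have the four changing bonds come? The two forming contacts show C7-C6 with a bond order of 0.45 at the transition state and C1-O9 with a bond order of 0.11. The two drawn double bonds show C7-C1 with a bond order of 1.25 and C6-O9 with a bond order of 1.68. C7-C6 has covered 47% of the way to its product bond order, and C1-O9 has covered 11% of the way to its product bond order. On average the two forming bonds stand at 29% of their change in bond order; the blind forecast that the transition state would be early holds: the saddle point is early.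

Charge passes between the partners: partner A has given up 0.41 e of charge at the transition state, and partner B has taken up 0.41 e of charge at the transition state. The charges go from -0.17 e on C7 at the reactant end of the path to -0.05 e on C7 at the transition state. The same comparison for the oxygen gives -0.24 e on O9 at the reactant end of the path and -0.43 e on O9 at the transition state.

Now the energies. Barriers are counted from the complex of the two partners; unless something else is named they are given in enthalpy, in the gas phase, at ωB97M-V/def2-TZVP//B3LYP-D3(BJ)/def2-SVP. The path runs in one stage. Reshaping and attraction enter one balance, in which the 10.8 kcal/mol of electronic energy to distort partner A, the 17.2 kcal/mol of electronic energy to distort partner B and the electronic interaction energy of -19.2 kcal/mol between them add up to the barrier of 8.8 kcal/mol in electronic energy above the separated molecules at B3LYP-D3(BJ)/def2-SVP in the gas phase. The whole step comes to a reaction energy of -28.8 kcal/mol in enthalpy between the minima at the two ends of the path at ωB97M-V/def2-TZVP//B3LYP-D3(BJ)/def2-SVP in the gas phase. The climb itself comes out as a 16.2 kcal/mol barrier in enthalpy above the complex of the two partners at ωB97M-V/def2-TZVP//B3LYP-D3(BJ)/def2-SVP in the gas phase. The blind forecast of 9.0 kcal/mol for the barrier in enthalpy above the complex of the two partners at ωB97M-V/def2-TZVP//B3LYP-D3(BJ)/def2-SVP in the gas phase lies 7.2 kcal/mol under the calculated value.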